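`C[C:1](C)=[CH2:4].C=C[CH:6]([OH:8])[CH:7]=O`

Question: which bonds change in this step between an alkene and a hydroxy aldehyde, how high is its barrier, and what is to be allowed for on a next step of its class?

Two methyl groups sit on C1 of the alkene and two hydrogens on its other end, C4; in the aldehyde a vinyl group and a hydroxyl group sit on C6, right next to the aldehyde carbon C7, in the step `C[C:1](C)=[CH2:4].C=C[CH:6]([OH:8])[CH:7]=O>>C=C[CH:6]=[O:8].C[C:1](C)([CH:7]=O)[CH3:4]`. What is called its class here: steps of two public data sets, computed anew, whose bonds form, break and change in order between the same elements and in the same pattern as this one's.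

One partner is isobutene, `[CH2:4]=[C:1](C)C`, whose C1-C4 double bond joins a carbon without hydrogen to a methylene end. The other is `C=C[CH:6]([OH:8])[CH:7]=O`, a chain of four carbons. C6 carries one hydrogen, the vinyl group, C7 and the hydroxyl oxygen O8, whose hydrogen is H8. C7 carries one hydrogen and a doubly bonded oxygen. Both molecules are neutral as drawn, with no formal charge on any atom.

Two bonds form and two break. The O8-H8 bond breaks and C4-H8 forms, which carries H8 from the oxygen to the methylene end. C6-C7 breaks and C1-C7 forms, which carries the aldehyde group from C6 to C1. C6-O8 rises to a double bond, and C1-C4 drops to a single bond. At the saddle point the reacting atoms C1, C4, H8, O8, C6 and C7 form a ring of six atoms. The vinyl group, the two methyl groups and the carbon-oxygen double bond at C7 stand on both sides of the arrow. Out of this come propenal `C=C[CH:6]=[O:8]`, with C6 as its aldehyde carbon, and pivalaldehyde `C[C:1](C)([CH3:4])[CH:7]=O`, with a quaternary C1 and a methyl group at C4.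

Geometries from B3LYP-D3(BJ)/def2-SVP; on them electronic energies in the gas phase, barriers from the separated molecules. At B3LYP/def2-SVP this step's barrier is 60.2 kcal/mol, at B3LYP-D3(BJ)/def2-SVP 51.1 kcal/mol: a move by -9.1 kcal/mol. Among the 68 steps of its class computed alike the median move is -6.6 kcal/mol; between -8.1 kcal/mol and -5.6 kcal/mol lie eight of ten: this step lies under the lower end of that span. What to allow for on a next step of this class computed alike: 1.5 kcal/mol around the barrier at B3LYP/def2-SVP with the class's median added, as in eight of ten or more of these steps. For this step the sum is 53.6 kcal/mol and the barrier at B3LYP-D3(BJ)/def2-SVP 51.1 kcal/mol: 2.5 kcal/mol apart, outside the allowance; without the median added the miss is 9.1 kcal/mol; this step is itself among the 68 steps counted.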